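Note to self, reading the groups off `CC[N+:5](=[CH2:9])[O-:4].CC[C:7]#[C:1]C(C)=O>>CC[N:5]1[CH2:9][C:1](C(C)=O)=[C:7](CC)[O:4]1`: N5 carries an ethyl group, O4 and the methylene carbon C9, while on the alkyne C1 carries the acetyl group and C7 an ethyl group. N5 has a formal plus charge and O4 a formal minus charge; the product as drawn has neither. Two bonds form: C9-C1 joins the methylene end to the acetyl-bearing carbon, and O4-C7 joins the oxygen to the ethyl-bearing carbon. C9-N5 drops to a single bond, and C1-C7 drops to a double bond. The product is a ring running through N5, C9, C1, C7 and O4, and the acetyl group and both ethyl groups stay on the atoms they started on.

The step drawn here, read from left to right, is a 1,3-dipolar cycloaddition of a nitrone to an alkyne.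

The saddle point and the minima on both sides were optimised at B3LYP-D3(BJ)/def2-SVP, and every other level here is a single point on those geometries. So, for later: how high is the barrier at each level, what does each level give for the reaction energy, and how far does each barrier shift against the geometry's own level?

The setting, unless another is named: electronic energy, B3LYP-D3(BJ)/def2-SVP, the gas phase; a barrier is measured from the separated molecules.

Start at the geometry's own level, where the step has a 2.2 kcal/mol barrier above the separated molecules, in electronic energy at B3LYP-D3(BJ)/def2-SVP in the gas phase. For the whole step from reactants to product, the calculation arrives at a reaction energy between the separate, relaxed molecules of the two sides, in electronic energy at B3LYP-D3(BJ)/def2-SVP in the gas phase that comes to -57.8 kcal/mol.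

Next comes B3LYP-D3(BJ)/6-31G(d), on the same saddle point and minima. Here the step has a 1.8 kcal/mol barrier above the separated molecules, in electronic energy at B3LYP-D3(BJ)/6-31G(d)//B3LYP-D3(BJ)/def2-SVP in the gas phase. Beside it stands a 13.1 kcal/mol barrier above the complex of the two partners, in electronic energy at B3LYP-D3(BJ)/6-31G(d)//B3LYP-D3(BJ)/def2-SVP in the gas phase. One caution: in a basis of this size each partner borrows the other's basis functions once the two are close, which lowers the complex and the transition state by a few kcal/mol against the separated molecules (basis-set superposition). The product side at this level gives a reaction energy between the separate, relaxed molecules of the two sides, in electronic energy at B3LYP-D3(BJ)/6-31G(d)//B3LYP-D3(BJ)/def2-SVP in the gas phase that comes to -59.3 kcal/mol. What is the shift for the barrier?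

From B3LYP-D3(BJ)/def2-SVP to B3LYP-D3(BJ)/6-31G(d)//B3LYP-D3(BJ)/def2-SVP the barrier, counted from the separated molecules, moves by 0.4 kcal/mol, which counts as about the same; both barriers are in electronic energy in the gas phase.

One level remains, again a single point on those structures. The step now has an 8.1 kcal/mol barrier above the separated molecules, in electronic energy at ωB97X-D/6-311+G(d,p)//B3LYP-D3(BJ)/def2-SVP in the gas phase. For reactants to product, the same single points yield a reaction energy between the separate, relaxed molecules of the two sides, in electronic energy at ωB97X-D/6-311+G(d,p)//B3LYP-D3(BJ)/def2-SVP in the gas phase that comes to -55.8 kcal/mol. And the shift for this barrier?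

From B3LYP-D3(BJ)/def2-SVP to ωB97X-D/6-311+G(d,p)//B3LYP-D3(BJ)/def2-SVP the barrier, counted from the separated molecules, rises by 5.9 kcal/mol; both barriers are in electronic energy in the gas phase.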